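`CCC/[CH:8]=[N+:7]1\CCC(=O)[N-:2]1.[CH2:9]=[O:6]`

You have two bonds to make in this step, C8-O6 and N2-C9, and you can read both off the reaction as drawn: `CCC/[CH:8]=[N+:7]1\CCC(=O)[N-:2]1.[CH2:9]=[O:6]>>CCC[C@H:8]1[N:7]2CCC(=O)[N:2]2[CH2:9][O:6]1`. Nothing is drawn as broken outright: C8-N7 drops to a single bond, and O6-C9 drops to a single bond.

Take the left-hand side. One partner holds a five-membered ring with two neighbouring nitrogen atoms and a carbonyl group in the ring, and a propyl chain stands outside that ring. N2 carries the formal negative charge and is joined to the carbon of the ring carbonyl group. N7 carries the formal positive charge, is joined to N2 and has a double bond to C8. C8 bears the propyl chain and one hydrogen. The other partner is formaldehyde, with C9 double-bonded to O6 and two hydrogens on C9.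

Now the right-hand side. O6 is joined to C8, C9 is joined to N2, and so a new ring closes through C8, N7, N2, C9 and O6. The bond between the two nitrogen atoms stays in place, and the product holds two five-membered rings that share it. Both formal charges are gone from the drawing, and C8 now carries the propyl chain, one hydrogen, O6 and N7.

As drawn, from left to right, this step is a 1,3-dipolar cycloaddition of an azomethine imine to a carbonyl group.

You need two conventions for the numbers ahead. Here the level is B3LYP-D3(BJ)/def2-SVP in the gas phase, energies are told in electronic energy and a barrier is measured from the complex of the two partners, save where something else is named. By bond order is meant the Wiberg bond order in the IAO basis. Along the path the bonds change in one stage.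

Three matters stay open, and the drawings leave them to the calculation: where the transition state lies, how high the barrier is, and how far the bond changes have come there.

So, where on the path does the transition state lie? The transition state lies at 50% of the stretch of the path in which the bonds change. How high is the barrier? The calculation finds a 7.0 kcal/mol barrier in electronic energy above the complex of the two partners at B3LYP-D3(BJ)/def2-SVP in the gas phase. Beside that stands a 6.8 kcal/mol barrier in electronic energy above the complex of the two partners at ωB97M-V/def2-TZVP//B3LYP-D3(BJ)/def2-SVP in the gas phase. How far have the bond changes come at that saddle point? Judged by how far the bond changes have come at the transition state, 39% on average (under 40% early, over 60% late), the transition state is early; the per cent of the stretch says where it lies on the way, which is another measure.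

Now look at C8-O6 and N2-C9 at that same point: 50% into the stretch of the path in which the bonds change, the electronic energy at B3LYP-D3(BJ)/def2-SVP in the gas phase stands at 7.0 kcal/mol above the complex of the two partners; C8-O6 is 2.05 Å long (bond order 0.30), N2-C9 is 1.89 Å long (0.51). Stay with C8-O6 and N2-C9 along the path. 100% into that stretch the energy stands at -13.1 kcal/mol; C8-O6 is 1.48 Å long (bond order 0.88), N2-C9 is 1.51 Å long (0.92). The path goes on beyond the point at 100% of that stretch: the energy there is still 5.7 kcal/mol above the minimum at the product end of the path. Overall the calculation gives a reaction energy of -18.8 kcal/mol in electronic energy between the minima at the two ends of the path at B3LYP-D3(BJ)/def2-SVP in the gas phase.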